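A: Start from the open chain, `[H]/[N:6]=[C:8](C)\[C:5](C)=[CH:9]/C`. N6 carries only a hydrogen and is doubly bonded to C8. C8 bears a methyl group and is joined by a single bond to C5. C5 also bears a methyl group and is doubly bonded to C9, which holds a hydrogen and a third methyl group.

B: And the product?

A: `C[C:8]1=[C:5](C)[C@@H:9](C)[NH:6]1`, a ring of four atoms: N6, C8, C5 and C9. C9-N6 forms as a new bond. C5-C9 drops to a single bond, C8-C5 rises to a double bond, and C8-N6 drops to a single bond. C9 becomes a stereocentre.

B: What would one make of that without a calculation?

A: The forecaster reasoned that only the pi system reorganizes, so it expected one transition state and an undivided path. The forecaster argued that a small ring is costly to make, and that the conjugation of the chain would be given up. It reasoned that a strong double bond to nitrogen would be exchanged for a weaker single one. The step should therefore be markedly uphill, and the barrier was expected to be high. From that uphill character the forecaster inferred a late transition state, with the ring expected to be almost closed at the top.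

B: Then let us walk the path. I need conventions.

A: On the energies: what follows is electronic energy at B3LYP-D3(BJ)/def2-SVP in the gas phase wherever nothing else is named, with each barrier counted from the minimum at the reactant end of the path. On the bonds: by bond order is meant the Wiberg bond order in the IAO basis.

B: Take a point near the middle and look at the gap between the two chain ends.

A: The calculation gives this for the ends of the chain: 51% into the stretch of the path in which the bonds change, the electronic energy at B3LYP-D3(BJ)/def2-SVP in the gas phase stands at 53.2 kcal/mol above the minimum at the reactant end of the path; C9-N6 is 2.25 Å long (bond order 0.41).

B: Where does the top come?

A: According to the calculation, the transition state comes at 61% of the stretch of the path in which the bonds change. On its position: the blind forecast that the transition state would be late does not hold: judged by how far the bond changes have come, the transition state is central.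

B: How high is it there?

A: The calculation gives a barrier of 55.9 kcal/mol in electronic energy above the minimum at the reactant end of the path at B3LYP-D3(BJ)/def2-SVP in the gas phase. On the same geometries it also gives a barrier of 57.6 kcal/mol in electronic energy above the minimum at the reactant end of the path at ωB97M-V/def2-TZVP//B3LYP-D3(BJ)/def2-SVP in the gas phase.

B: And against the figure named beforehand?

A: On the height: the blind forecast of 42.0 kcal/mol for the barrier in electronic energy above the minimum at the reactant end of the path at B3LYP-D3(BJ)/def2-SVP in the gas phase came out 13.9 kcal/mol too low.

B: Now past the top. Look again at the contact between C9 and N6.

A: On the product side, 75% into the stretch of the path in which the bonds change, the electronic energy at B3LYP-D3(BJ)/def2-SVP in the gas phase stands at 51.7 kcal/mol above the minimum at the reactant end of the path; C9-N6 is 2.01 Å long (bond order 0.77).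

B: Does anything interrupt the run between the two ends?

A: On the shape of the path: the blind forecast that the path would run in one stage holds: the path has a single stage.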